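The forecaster had the drawn structures, the list of bonds that change, and the method to be used. It had no geometry, no energy and no bond order. The starting materials are quickly described: partner A is `[CH2-:8]/[N+:1](C)=[CH:2]/C#N`, which bears N1, C2 and C8, and partner B is `[CH2:5]=[CH2:3]`, which bears C3 and C5. In partner A the nitrogen N1 carries a formal positive charge, a methyl group and two carbon neighbours. One of them is C8, a plain methylene end drawn with the negative charge. The other is C2, which bears the cyano group. Partner B has nothing on it but hydrogens. In the product `C[N:1]1[CH2:8][CH2:3][CH2:5][C@@H:2]1C#N` C2-C5 and C8-C3 are new bonds, so a saturated ring of five atoms closes, with the methyl group still on N1 and the cyano group still on C2.

From these drawings the forecaster reasoned that both new bonds would be made in a single pass over one saddle point. It expected the reaction to release a great deal of energy, since two pi bonds would be traded for two sigma bonds. The forecaster judged partner A to be a very reactive species. A reactive partner and a strongly energy-releasing step should give a low barrier and an early transition state with the new bonds still long. The forecaster thought the cyano group would stabilise partner A somewhat, and it expected the barrier to be pushed up for that reason. The forecaster also argued that the two ends of partner A should differ. It pictured C8 as the end with the greater nucleophilic character, and it thought C2 would be tempered by the neighbouring cyano group. The contact at C8 should then be the tighter of the two at the saddle point, and the one at C2 should be the looser.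

Now to the optimised saddle point, where the reacting atoms form a ring of five atoms. On the side of the cyano group the geometry has C2-C5 at 2.48 Å at the transition state. The forecast of 2.38 Å for C2-C5 is 0.10 Å shorter than the calculated value and counts as a hit. At the methylene end the structure shows C8-C3 at 2.35 Å. For this contact, the forecast of 2.20 Å for C8-C3 is 0.15 Å shorter than the calculated value and counts as a hit.

The next question is how far the bonding has come at these distances. A word on definitions: bond orders are Wiberg bond orders in the IAO basis and charges are IAO charges, at B3LYP-D3(BJ)/def2-SVP. Counted that way, C2-C5 stands at 22% of its change in bond order at the transition state, and C8-C3 stands at 27% of its change in bond order. In the calculation on average the two forming bonds stand at 24% of their change in bond order. On the position of the saddle point along the path, the blind forecast that the transition state would be early holds: the saddle point is early.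

That leaves the height of the climb. The convention for the energies comes with it: what follows is electronic energy with zero-point energy at ωB97M-V/def2-TZVP on geometries from B3LYP-D3(BJ)/def2-SVP in the gas phase wherever nothing else is named, with each barrier counted from the complex of the two partners. The calculation finds a 5.8 kcal/mol barrier in electronic energy with zero-point energy above the complex of the two partners at ωB97M-V/def2-TZVP//B3LYP-D3(BJ)/def2-SVP in the gas phase. The blind forecast of 10.0 kcal/mol for the barrier in electronic energy with zero-point energy above the complex of the two partners at ωB97M-V/def2-TZVP//B3LYP-D3(BJ)/def2-SVP in the gas phase lies 4.2 kcal/mol over the calculated value.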